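Which bonds change in `O=C1CC[N+:1](=[CH2:9])[N-:3]1.CC(=O)N[CH:7]=[CH2:5]>>CC(=O)N[C@H:7]1[CH2:9][N:1]2CCC(=O)[N:3]2[CH2:5]1`, and what is each molecule on the two sides?

Two bonds form, C9-C7 and N3-C5, and no bond breaks; C9-N1 drops to a single bond, and C7-C5 drops to a single bond. The step drawn here, read from left to right, is a 1,3-dipolar cycloaddition of an azomethine imine to an alkene.

Let us take the molecules one at a time. The azomethine imine `O=C1CC[N+:1](=[CH2:9])[N-:3]1` is a five-membered ring of N1, N3, a carbonyl carbon and two methylene carbons, with the carbonyl carbon attached to N3. N1 bears the formal positive charge and holds C9, a methylene carbon outside the ring, by a double bond, while N3 bears the formal negative charge. The alkene `CC(=O)N[CH:7]=[CH2:5]` ends in C5, a methylene carbon, and its other carbon, C7, carries one hydrogen and the acetamido group, attached through the amide nitrogen.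

The product `CC(=O)N[C@H:7]1[CH2:9][N:1]2CCC(=O)[N:3]2[CH2:5]1` carries no formal charge and has two five-membered rings that share N1 and N3. The new ring runs N1, C9, C7, C5, N3. In it, C9 and C5 are methylene carbons, and C7 is a stereocentre, with C9, C5, one hydrogen and the nitrogen of the acetamido group around it.

All energies are electronic energies in the gas phase; by reaction energy is meant the difference between the separate, relaxed molecules of the two sides; the two levels differ in how the energy is computed, not in the structures: the geometries are those of B3LYP-D3(BJ)/def2-SVP. The reaction energy of this step is -32.1 kcal/mol at B3LYP/def2-SVP, -39.1 kcal/mol at B3LYP-D3(BJ)/def2-SVP, a shift of -7.0 kcal/mol. In this class, with 494 steps counted, the shift has a median of -8.6 kcal/mol, eight of ten from -10.2 kcal/mol to -7.3 kcal/mol; this step, one of those counted, lies over that span. As to a further step of the class, take 8.6 kcal/mol off its reaction energy at B3LYP/def2-SVP to estimate the one at B3LYP-D3(BJ)/def2-SVP, allowing 1.6 kcal/mol (how far that span reaches from its median); what the margin covers is the shift's spread among the counted steps, not the error of either level. Worked on this step, -32.1 kcal/mol less 8.6 kcal/mol makes -40.7 kcal/mol; the value computed at B3LYP-D3(BJ)/def2-SVP is -39.1 kcal/mol, a gap of 1.6 kcal/mol, inside the margin; without the median shift the two values lie 7.0 kcal/mol apart; a step beyond the span's end nearer the median can still lie inside the margin, which is the span's longer side.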